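`COC(=O)[N:6]=[N+:2]=[N-:5].CC(=O)N[C:9](C)=[CH2:8]`

I start with the ring of five atoms in which the bonds change: N6, N2, N5, C8 and C9. The step as drawn is `COC(=O)[N:6]=[N+:2]=[N-:5].CC(=O)N[C:9](C)=[CH2:8]>>COC(=O)[N:6]1[N:2]=[N:5][CH2:8][C@@:9]1(C)NC(C)=O`. The step drawn here, read from left to right, is a 1,3-dipolar cycloaddition of an azide to an alkene. N6 is the azide nitrogen that carries the ester group, and N5 is the terminal nitrogen. C9 carries a methyl group and the nitrogen of the amide group. C8 is the methylene end. N6-C9 forms. N5-C8 forms. C9-C8 drops to a single bond. N6-N2 drops to a single bond. The product holds a five-membered ring.

Now the questions. How high is this saddle point? How many numbers can I quote for that one point? How far apart do they stand? I take them one at a time and commit to each.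

Before any number, I fix the convention: unless the sentence names something else, read every energy as electronic energy at ωB97M-V/def2-TZVP on geometries from B3LYP-D3(BJ)/def2-SVP in the gas phase and every barrier as measured from the complex of the two partners. I begin with the bare electronic energy, and the calculation finds a barrier that comes to 26.0 kcal/mol in electronic energy above the complex of the two partners at ωB97M-V/def2-TZVP//B3LYP-D3(BJ)/def2-SVP in the gas phase. That is my anchor.

Zero-point energy is the next kind on my list. I write down a barrier that comes to 25.8 kcal/mol in electronic energy with zero-point energy above the complex of the two partners at ωB97M-V/def2-TZVP//B3LYP-D3(BJ)/def2-SVP in the gas phase. Going from electronic energy to electronic energy with zero-point energy at B3LYP-D3(BJ)/def2-SVP in the gas phase moves the barrier, counted from the complex of the two partners, by 0.2 kcal/mol: the two values count as about the same.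

Next I note a barrier that comes to 25.0 kcal/mol in enthalpy above the complex of the two partners at ωB97M-V/def2-TZVP//B3LYP-D3(BJ)/def2-SVP in the gas phase.

The barrier that enters a rate constant is the work it takes, at fixed temperature and pressure, to bring the system from the minimum it is counted from to the saddle point. In the harmonic treatment, the calculation has a barrier that comes to 26.9 kcal/mol in free energy (harmonic, 1 atm) above the complex of the two partners at ωB97M-V/def2-TZVP//B3LYP-D3(BJ)/def2-SVP in the gas phase. Going from electronic energy to free energy (harmonic, 1 atm) at B3LYP-D3(BJ)/def2-SVP in the gas phase moves the barrier, counted from the complex of the two partners, by 0.9 kcal/mol: the two values count as about the same.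

I turn to the low modes. Their treatment after Grimme brings me to a barrier that comes to 26.8 kcal/mol in free energy (low modes after Grimme, 1 atm) above the complex of the two partners at ωB97M-V/def2-TZVP//B3LYP-D3(BJ)/def2-SVP in the gas phase.

The standard state remains. I change it and keep the low modes after Grimme. That leaves me with a barrier that comes to 26.8 kcal/mol in free energy (low modes after Grimme, 1 M) above the complex of the two partners at ωB97M-V/def2-TZVP//B3LYP-D3(BJ)/def2-SVP in the gas phase. Going from electronic energy to free energy (low modes after Grimme, 1 M) at B3LYP-D3(BJ)/def2-SVP in the gas phase moves the barrier, counted from the complex of the two partners, by 0.8 kcal/mol: the two values count as about the same. The harmonic counterpart is a barrier that comes to 26.9 kcal/mol in free energy (harmonic, 1 M) above the complex of the two partners at ωB97M-V/def2-TZVP//B3LYP-D3(BJ)/def2-SVP in the gas phase.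

I leave the saddle point and go to the end of the path. The step has a reaction energy that comes to -17.1 kcal/mol in electronic energy between the minima at the two ends of the path at B3LYP-D3(BJ)/def2-SVP in the gas phase. It also has a reaction energy that comes to -24.1 kcal/mol in electronic energy between the minima at the two ends of the path at ωB97M-V/def2-TZVP//B3LYP-D3(BJ)/def2-SVP in the gas phase.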